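We begin at the reactant end of the path, where every bond is still as drawn on the left of the arrow, and we write the whole step on the board: `[CH2:6]=[N+:3]=[N-:2].CS(=O)(=O)[C:4]#[N:9]>>CS(=O)(=O)[C:4]1=[N:9][N:2]=[N:3][CH2:6]1`.

As drawn, from left to right, this step is a 1,3-dipolar cycloaddition of a diazo compound to a nitrile.

Let us read the left side slowly. The diazo compound is a chain of three atoms, C6, N3 and N2, with a positive formal charge on N3 and a negative formal charge on N2. C6 is a methylene end, with two hydrogens. The nitrile has C4 triple-bonded to N9, and C4 also carries the sulfur of a methylsulfonyl group. On the right of the arrow we find a ring of five atoms: C4, N9, N2, N3 and C6. The sulfur stays attached to C4.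

Two bonds form, C6-C4 and N2-N9. In the drawing, C6-N3 drops to a single bond and C4-N9 drops to a double bond. Those drawn changes tell us which atoms to watch, and they leave the timing open. We now want energies and bond orders along the path. The level is B3LYP-D3(BJ)/def2-SVP in the gas phase and the energies are given in electronic energy, unless something else is named; a barrier is counted from the complex of the two partners. Bond orders are Wiberg bond orders in the IAO basis.

Do the two new bonds, C6-C4 and N2-N9, change together, or one after the other? Along the path C6-C4 changes before N2-N9.

Now we watch the pair of atoms C6 and C4, and the pair N2 and N9, along the computed path. At 24% of the stretch of the path in which the bonds change the electronic energy at B3LYP-D3(BJ)/def2-SVP in the gas phase is 5.5 kcal/mol above the complex of the two partners, with C6-C4 at 2.10 Å (bond order 0.32), N2-N9 at 2.66 Å (0.13).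

Where does the transition state lie? The transition state comes at 30% of the stretch of the path in which the bonds change. At that place the calculation finds a 6.0 kcal/mol barrier in electronic energy above the complex of the two partners at B3LYP-D3(BJ)/def2-SVP in the gas phase. Right beside it we write an 8.6 kcal/mol barrier in electronic energy above the complex of the two partners at ωB97M-V/def2-TZVP//B3LYP-D3(BJ)/def2-SVP in the gas phase.

Which of the two new bonds has come further there? At the transition state, C6-C4 is further along than N2-N9.

And how far have the bond changes come at the transition state? Judged by how far the bond changes have come at the transition state, 28% on average (under 40% early, over 60% late), the transition state is early; the per cent of the stretch says where it lies on the way, which is another measure.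

Along the path the bonds change in one stage.

We go on along the path and return to C6-C4 and N2-N9. At 100% of the stretch of the path in which the bonds change the electronic energy at B3LYP-D3(BJ)/def2-SVP in the gas phase is 13.9 kcal/mol below the complex of the two partners, with C6-C4 at 1.50 Å (bond order 0.99), N2-N9 at 1.56 Å (0.91).

The point at 100% of that stretch is not the path's end: its energy stands 2.4 kcal/mol above the minimum at the product end of the path. For the step as drawn, the calculation gives a -16.3 kcal/mol reaction energy in electronic energy between the minima at the two ends of the path at B3LYP-D3(BJ)/def2-SVP in the gas phase.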